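Start with the drawings: `[CH:6]#[N+:8][NH-:3].C[C:7]#[C:9]C1CCCC1>>C[c:7]1[nH:3][n:8][cH:6][c:9]1C1CCCC1` is the cyclopentyl member and `[CH:6]#[N+:8][NH-:3].Cc1ccc([C:9]#[C:7]C)cc1>>Cc1ccc(-[c:9]2[cH:6][n:8][nH:3][c:7]2C)cc1` is the 4-methylphenyl member. The partner `[CH:6]#[N+:8][NH-:3]` is the same in both, with a hydrogen on C6, a hydrogen on N3, and N8 between them. On the alkyne, C7 carries a methyl group in both members, while C9 carries the group that varies. C9 is itself a reacting atom, so the change sits directly on an atom that gains a bond. In the 4-methylphenyl group, a ring carbon is bonded to C9 and the methyl group stands opposite it, at the para position. Two bonds form, C6-C9 and N3-C7, and they close a five-membered ring.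

The forecaster reasoned that an aryl ring conjugated with the triple bond would make C9 the better acceptor for C6. The forecaster expected the same ring to spread the charge building at C9 and to ease the bending of the alkyne. The forecaster thought the para methyl group would temper this only slightly. A cyclopentyl group should offer none of this and should push the alkyne the wrong way by induction. The forecaster concluded that the 4-methylphenyl member would have the lower barrier, and it guessed a size for the gap.

Here the level is ωB97M-V/def2-TZVP//B3LYP-D3(BJ)/def2-SVP in the gas phase, energies are told in electronic energy and a barrier is measured from the complex of the two partners, save where something else is named. The blind forecast that the 4-methylphenyl member would have the lower barrier does not hold: the barrier in electronic energy above the complex of the two partners at ωB97M-V/def2-TZVP//B3LYP-D3(BJ)/def2-SVP in the gas phase for the 4-methylphenyl member, 16.1 kcal/mol, is higher than that for the cyclopentyl member, 15.0 kcal/mol. As for the gap, the blind forecast of 2.5 kcal/mol for the gap by which the 4-methylphenyl member would lie below the other, both barriers taken in electronic energy above the complex of the two partners at ωB97M-V/def2-TZVP//B3LYP-D3(BJ)/def2-SVP in the gas phase, came out 3.6 kcal/mol too large. Member against member, the barrier in electronic energy above the complex of the two partners at ωB97M-V/def2-TZVP//B3LYP-D3(BJ)/def2-SVP in the gas phase of the 4-methylphenyl member lies 1.1 kcal/mol above that of the cyclopentyl member.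

Next come the transition states, bond by bond. Charges are IAO charges and bond orders are Wiberg bond orders in the IAO basis, at B3LYP-D3(BJ)/def2-SVP. The bond to ask about is C6-C9, the one that ends on the atom bearing the varied group, and then N3-C7. The two members are about the same in the share of its change in bond order that C6-C9 has made, the share of its change in bond order that N3-C7 has made, the charge on C6, the charge on N3 and the charge on C9, all at the transition state. Setting the two forming bonds against each other, at the transition state of the 4-methylphenyl member, C6-C9 and N3-C7 are about equally far along. On position along the path, the transition state is early in both members. C7 carries the methyl group in both members, and the calculation has -0.03 e on C7 at the transition state of the cyclopentyl member against -0.01 e on C7 at the transition state of the 4-methylphenyl member.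

The path ends at `Cc1[nH]ncc1C1CCCC1` and `Cc1ccc(-c2cn[nH]c2C)cc1`, and the reaction energy in electronic energy between the minima at the two ends of the path at ωB97M-V/def2-TZVP//B3LYP-D3(BJ)/def2-SVP in the gas phase for the 4-methylphenyl member, -103.9 kcal/mol, is lower than that for the cyclopentyl member, -102.4 kcal/mol.

For later reference, the cyclopentyl member has a 13.4 kcal/mol barrier in electronic energy above the complex of the two partners at B3LYP-D3(BJ)/def2-SVP in the gas phase for the cyclopentyl member. Beside it, the 4-methylphenyl member has a 15.3 kcal/mol barrier in electronic energy above the complex of the two partners at B3LYP-D3(BJ)/def2-SVP in the gas phase for the 4-methylphenyl member.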